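The bonds that have to be broken in `CC(=O)OC[C@:6]1([Cl:7])[N:4]=[N:8]1>>CC(=O)OC[C:6][Cl:7].[N:4]#[N:8]` are C6-N4 and C6-N8, the two links from carbon C6 to the nitrogen atoms. The step drawn here, read from left to right, is a loss of dinitrogen from a diazirine to a carbene. Every pair of atoms bonded in the products is already bonded in the reactant, and no bond forms between atoms that start apart. The reactant `CC(=O)OC[C:6]1([Cl:7])[N:4]=[N:8]1` holds a three-membered ring of one carbon and two nitrogen atoms, closed by two carbon-nitrogen single bonds and one nitrogen-nitrogen double bond. The ring carbon is C6, and the ring nitrogens are N4 and N8. Neither nitrogen bears a substituent: each is bonded to C6 and to the other nitrogen alone. C6 carries four single bonds, those to N4 and N8, one to Cl7 and one to a methylene carbon outside the ring. C6 is the one atom common to both breaking bonds, and it is also the atom that holds the chlorine. Read from the left, the side chain runs from a methyl group through the carbonyl carbon and the single-bonded oxygen of an ester group to the methylene carbon and on to C6. Hydrogen atoms stand on the methyl group and the methylene carbon alone. None of the ester atoms bears a label, and none of the bonds of the side chain changes as drawn. No atom carries a formal charge on either side. With C6-N4 and C6-N8 broken, the ring is gone and the one molecule on the left has become two on the right. N4 and N8 form `[N:4]#[N:8]`, in which N4-N8 is a triple bond and each nitrogen is bonded to the other alone. In the carbene `CC(=O)OC[C:6][Cl:7]`, C6 bears two substituents, Cl7 and the methylene carbon of the side chain. Counted from the reactant at its lowest located minimum; in this class one molecule passes through the saddle point; all at B3LYP-D3(BJ)/def2-SVP, geometries and harmonic frequencies too, as an ideal gas at 298.15 K and 1 atm. Added here are the changes in zero-point energy and thermal enthalpy and the entropy term, which is minus the temperature times the change in entropy. 31.8 kcal/mol in electronic energy, 29.7 kcal/mol in free energy: a correction of -2.1 kcal/mol. In the 53 reactions counted for this class the median correction is -2.1 kcal/mol, four in five from -2.8 kcal/mol to -1.3 kcal/mol; here it lies inside that range. What to try on a further reaction of the class: take off 2.1 kcal/mol, allow a margin of 0.8 kcal/mol; at least four cases in five stayed inside that. Here: 29.7 kcal/mol with the median correction, 29.7 kcal/mol by the calculation: 0.0 kcal/mol apart, inside the margin.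

How often such an estimate holds was counted on some computed cases of the class; for further cases it may hold less often.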